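The groups on the reacting atoms stand in the drawn reaction `[H]/N=[C:4](/N)[N:7](N)C[CH:6]=[O:2]>>[H]/N=[C:4](/N)[O:2][C@H:6]1C[N:7]1N`. Sorted by what happens to the bonds, this step stands with steps that start from one molecule, from two public data sets, recomputed at one level, in which likewise a carbon-nitrogen bond forms, a carbon-oxygen bond forms, a carbon-nitrogen bond breaks and a carbon-oxygen double bond becomes a single bond. In the steps of one class the same bonds change and the same ones share an atom; the members have at most 9 non-hydrogen atoms.

What does the reactant hold at its reacting atoms? It is one open-chain molecule. C4 bears three nitrogens: an imino group, an amino group and N7. N7 bears C4, a further amino group and a methylene group, and that methylene group links N7 to C6. C6 is the carbon of an aldehyde group: it bears one hydrogen and a double bond to O2.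

Which bonds change between these atoms? N7-C6 forms. C4-O2 forms. N7-C4 breaks. C6-O2 drops to a single bond.

What do the reacting atoms make at the saddle point? N7, C4, O2 and C6 form a ring of four atoms there.

What is new in the product? A ring of three atoms closes, made of N7, C6 and the methylene carbon. N7 now bears its amino group and two ring carbons. C6 bears one hydrogen and O2, and O2 is an ether-type link from C6 to C4. C4 now bears O2 beside its imino and amino groups.

The two barriers are taken from the minimum at the reactant end of the path; one level serves throughout, B3LYP-D3(BJ)/def2-SVP in the gas phase, for geometries and harmonic frequencies too; in this class one molecule passes through the saddle point. The energy that vibrations keep at absolute zero, the zero-point energy, differs between starting point and saddle point: that difference is added to the electronic barrier. This step has an electronic barrier of 70.0 kcal/mol; with zero-point energy it stands at 68.3 kcal/mol: a correction of -1.7 kcal/mol. -1.8 kcal/mol is the median correction over 104 of the class's steps, and -3.2 kcal/mol to -0.8 kcal/mol holds four in five of them; the step told here lies inside that range. With only the electronic barrier of a further step in hand: take off 1.8 kcal/mol, keep 1.4 kcal/mol as margin; at least four of five counted steps lay inside. Applied here the rule yields 68.2 kcal/mol, the calculation 68.3 kcal/mol; that leaves 0.1 kcal/mol, which is inside the margin.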